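`CC(C)[N:5]=[N+:1]=[N-:9].c1cc([C:2]#[CH:3])co1`

Start with what stays the same in both reactions. The alkyne `[CH:3]#[C:2]c1ccoc1` is the one partner, with C2 carrying the ring and C3 carrying the hydrogen. The other partner always brings the azide chain N5, N1, N9, drawn with the plus charge on N1 and the minus charge on N9. Here is the isopropyl member: `CC(C)[N:5]=[N+:1]=[N-:9].c1cc([C:2]#[CH:3])co1>>CC(C)[n:5]1[n:1][n:9][cH:3][c:2]1-c1ccoc1`. And here is the vinyl member: `C=C[N:5]=[N+:1]=[N-:9].c1cc([C:2]#[CH:3])co1>>C=C[n:5]1[n:1][n:9][cH:3][c:2]1-c1ccoc1`.

Read either product ring round: N5, N1, N9, C3, C2, and back to N5. You can see that two bonds form, N5-C2 and N9-C3, and that a five-membered ring closes.

What has been changed? One group, isopropyl in one member and vinyl in the other. Where does it sit? Directly on N5, an atom that gains a bond. That leaves you with some open questions. What happens to the barrier? How far has each new bond come at the transition state? How evenly do the two bonds change? Where does the step end?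

Take the energies now. For all that comes, unless something else is named, barriers are counted from the separated molecules and given in electronic energy, in the gas phase, at ωB97M-V/def2-TZVP//B3LYP-D3(BJ)/def2-SVP. What does the swap of the group do to the barrier? From the vinyl member to the isopropyl member the barrier in electronic energy above the separated molecules at ωB97M-V/def2-TZVP//B3LYP-D3(BJ)/def2-SVP in the gas phase goes down by 1.3 kcal/mol, from 20.2 kcal/mol to 18.9 kcal/mol.

Now look at each member's transition state, and keep your own tally as you go. To judge how far a bond has come, you need a measure: bond orders are Wiberg bond orders in the IAO basis, at B3LYP-D3(BJ)/def2-SVP. Where do the two saddle points stand on the path? The transition state is early in both members.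

Begin with N5-C2, the bond at the atom that carries the changed group, and then go on to N9-C3, at the other end of the chain. The two members are about the same in the mean share of their change in bond order that the two forming bonds have made, the share of its change in bond order that N5-C2 has made and the share of its change in bond order that N9-C3 has made, all at the transition state.

Within the isopropyl member, how do the two new bonds stand to each other? At the transition state of the isopropyl member, N9-C3 and N5-C2 are about equally far along. And how evenly do the bonds change in each member? The synchronicity at the transition state of the isopropyl member, 0.92, is larger than that at the transition state of the vinyl member, 0.85.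

Where does the step end? Each member arrives at its ring with the group still on N5. The reaction energy in electronic energy between the separate, relaxed molecules of the two sides at ωB97M-V/def2-TZVP//B3LYP-D3(BJ)/def2-SVP in the gas phase for the vinyl member, -70.7 kcal/mol, is higher than that for the isopropyl member, -73.8 kcal/mol.

Finally, put the two barriers side by side once again, this time from the calculation that made the geometries, and compare them for yourself with the pair you saw above. The barrier in electronic energy above the separated molecules at B3LYP-D3(BJ)/def2-SVP in the gas phase for the vinyl member, 13.8 kcal/mol, and that for the isopropyl member, 13.3 kcal/mol, are about the same.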